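`CC(=O)OCc1ccc(-[c:9]2[n:6][s:7][c:2](=O)[o:4]2)s1`

The question is how high the barrier of this step stands and what that number depends on. C9 carries a thiophene ring, and that thiophene ring bears an acetoxymethyl group; C9 is also bonded to N6 and O4, while C2, a carbonyl carbon, sits between O4 and S7. The step as drawn is `CC(=O)OCc1ccc(-[c:9]2[n:6][s:7][c:2](=O)[o:4]2)s1>>CC(=O)OCc1ccc([C:9]#[N+:6][S-:7])s1.O=[C:2]=[O:4]`. The heterocycle on the left is a five-membered ring. Bonds C9-O4 and S7-C2 break, so C2 leaves with O4 and its carbonyl oxygen as carbon dioxide. In the product, N6 has a formal positive charge and S7 a formal negative charge. The step drawn here, read from left to right, is a loss of carbon dioxide from a 1,3,4-oxathiazol-2-one to a nitrile sulfide.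

The forecaster reasoned that the ring must give up its delocalization and that two sigma bonds must stretch in one transition state. The forecaster expected only partial compensation from the forming pi bonds of carbon dioxide and of the nitrile. The forecaster expected the thiophene ring on C9 to lower both the barrier and the product energy. The forecaster judged carbon dioxide very stable and the nitrile sulfide a high-energy dipole. The forecaster concluded that the step should be uphill in electronic energy.

For the numbers, what follows is electronic energy at ωB97M-V/def2-TZVP on geometries from B3LYP-D3(BJ)/def2-SVP in the gas phase wherever nothing else is named, with each barrier counted from the reactant at its lowest located minimum. The calculation places the saddle point at a barrier of 42.2 kcal/mol in electronic energy above the reactant at its lowest located minimum at ωB97M-V/def2-TZVP//B3LYP-D3(BJ)/def2-SVP in the gas phase. The blind forecast of 33.0 kcal/mol for the barrier in electronic energy above the reactant at its lowest located minimum at ωB97M-V/def2-TZVP//B3LYP-D3(BJ)/def2-SVP in the gas phase came out 9.2 kcal/mol too low.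

Zero-point energy is the vibrational energy a molecule keeps even at absolute zero. Including it, the saddle point stands at a barrier of 40.1 kcal/mol in electronic energy with zero-point energy above the reactant at its lowest located minimum at ωB97M-V/def2-TZVP//B3LYP-D3(BJ)/def2-SVP in the gas phase. Enthalpy brings a barrier of 40.7 kcal/mol in enthalpy above the reactant at its lowest located minimum at ωB97M-V/def2-TZVP//B3LYP-D3(BJ)/def2-SVP in the gas phase. Free energy brings a barrier of 38.4 kcal/mol in free energy (harmonic, 1 atm) above the reactant at its lowest located minimum at ωB97M-V/def2-TZVP//B3LYP-D3(BJ)/def2-SVP in the gas phase. The treatment of low modes brings in a barrier of 39.1 kcal/mol in free energy (low modes after Grimme, 1 atm) above the reactant at its lowest located minimum at ωB97M-V/def2-TZVP//B3LYP-D3(BJ)/def2-SVP in the gas phase. The standard state comes in with a barrier of 39.1 kcal/mol in free energy (low modes after Grimme, 1 M) above the reactant at its lowest located minimum at ωB97M-V/def2-TZVP//B3LYP-D3(BJ)/def2-SVP in the gas phase.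

The level of theory is the next variable, on fixed geometries. On the geometries optimised at B3LYP-D3(BJ)/def2-SVP, the saddle point's and those of the minima on both sides, the barrier in electronic energy above the reactant at its lowest located minimum in the gas phase comes to 34.0 kcal/mol at B3LYP-D3(BJ)/def2-SVP, 34.9 kcal/mol at B3LYP/6-31G(d), 42.0 kcal/mol at M06-2X/6-31G(d), 41.6 kcal/mol at ωB97X-D/def2-TZVP and 42.2 kcal/mol at ωB97M-V/def2-TZVP. Against the geometry's own level, in electronic energy in the gas phase, the change from B3LYP-D3(BJ)/def2-SVP to B3LYP/6-31G(d)//B3LYP-D3(BJ)/def2-SVP moves the barrier, counted from the reactant at its lowest located minimum, by 0.9 kcal/mol, which counts as about the same. In electronic energy in the gas phase, the change from B3LYP-D3(BJ)/def2-SVP to M06-2X/6-31G(d)//B3LYP-D3(BJ)/def2-SVP raises the barrier, counted from the reactant at its lowest located minimum, by 8.0 kcal/mol. In the same comparison, in electronic energy in the gas phase, the change from B3LYP-D3(BJ)/def2-SVP to ωB97X-D/def2-TZVP//B3LYP-D3(BJ)/def2-SVP raises the barrier, counted from the reactant at its lowest located minimum, by 7.6 kcal/mol.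

Continuum solvent comes last among the variables. First, going from the gas phase to a conductor-like polarizable continuum model of acetonitrile at B3LYP-D3(BJ)/def2-SVP, in electronic energy, moves the barrier, counted from the reactant at its lowest located minimum, by 0.9 kcal/mol, which counts as about the same. Then going from the gas phase to the SMD (solvation model based on density) continuum model of acetonitrile at B3LYP-D3(BJ)/def2-SVP, in electronic energy, moves the barrier, counted from the reactant at its lowest located minimum, by 0.9 kcal/mol, which counts as about the same. Next, going from the gas phase to a conductor-like polarizable continuum model of toluene at B3LYP-D3(BJ)/def2-SVP, in electronic energy, moves the barrier, counted from the reactant at its lowest located minimum, by 0.4 kcal/mol, which counts as about the same. Finally, going from the gas phase to the SMD (solvation model based on density) continuum model of toluene at B3LYP-D3(BJ)/def2-SVP, in electronic energy, moves the barrier, counted from the reactant at its lowest located minimum, by 0.7 kcal/mol, which counts as about the same.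

What remains is where the step leads. The step has a 7.8 kcal/mol reaction energy in electronic energy between the minima at the two ends of the path at B3LYP-D3(BJ)/def2-SVP in the gas phase. The path shows a 17.9 kcal/mol reaction energy in electronic energy between the minima at the two ends of the path at ωB97M-V/def2-TZVP//B3LYP-D3(BJ)/def2-SVP in the gas phase. The two sides show a 22.0 kcal/mol reaction energy in electronic energy between the separate, relaxed molecules of the two sides at ωB97M-V/def2-TZVP//B3LYP-D3(BJ)/def2-SVP in the gas phase. The blind forecast of 7.0 kcal/mol for the reaction energy in electronic energy between the separate, relaxed molecules of the two sides at ωB97M-V/def2-TZVP//B3LYP-D3(BJ)/def2-SVP in the gas phase came out 15.0 kcal/mol too low.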